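`[N-:6]=[N+:3]=[O:2].CC(=O)O[C:9]1=[CH:1]CCCC1>>CC(=O)O[C@:9]12CCCC[C@H:1]1[N:6]=[N:3][O:2]2`

`[N-:6]=[N+:3]=[O:2].CO[C:9]1=[CH:1]CCCC1>>CO[C@:9]12CCCC[C@H:1]1[N:6]=[N:3][O:2]2`

Read from left to right, both reactions drawn here are of one class: each is a 1,3-dipolar cycloaddition of nitrous oxide to an alkene.

The single change between the two structures is the group on C9: the acetoxy member carries an acetoxy group there, the methoxy member a methoxy group. In each member this group is bonded to C9 through its oxygen atom; beyond that oxygen, the acetoxy member has an acetyl unit with a carbonyl, and the methoxy member has a methyl. The partner in both reactions is nitrous oxide, `[N-:6]=[N+:3]=[O:2]`, a chain of three atoms with N3 in the middle, a formal positive charge on N3 and a formal negative charge on N6. The other molecule in each reaction is a cyclohexene with its ring double bond between C9 and C1; C1 bears one hydrogen. Two bonds form in both reactions: O2-C9 joins the oxygen end of the chain to the ring, and N6-C1 joins the nitrogen end. No bond breaks as drawn. C9-C1 drops to a single bond, and O2-N3 drops to a single bond. The changed group sits directly on C9, an atom that gains a bond. Each product is bicyclic: a five-membered ring of O2, N3, N6, C1 and C9, with a double bond between N3 and N6, is fused to the six-membered carbocycle along C9-C1. In each product, C9 holds both O2 and the acetoxy or methoxy group.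

The two barriers have the same kind of zero: the separated molecules; one set of geometries, from the gas phase, serves both media; the barriers are given in electronic energy, all of them at B3LYP-D3(BJ)/def2-SVP; gaps of 1.0 kcal/mol or less are left uncalled.

In the gas phase the calculation gives 24.7 kcal/mol for the acetoxy member and 22.9 kcal/mol for the methoxy member: the methoxy member has the lower barrier, by 1.8 kcal/mol.

The acetoxy member's barrier stands at 24.9 kcal/mol and the methoxy member's at 22.6 kcal/mol in a conductor-like polarizable continuum model of toluene; the gap is 2.3 kcal/mol, and the lower barrier is the methoxy member's.

The acetoxy member's barrier moves by +0.2 kcal/mol from the gas phase to the conductor-like model of toluene, the methoxy member's by -0.3 kcal/mol; the gap, the methoxy member's barrier less the acetoxy member's, goes from -1.8 kcal/mol to -2.3 kcal/mol: a move of 0.5 kcal/mol.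

Across 214 counted pairs of 201 reactions in this class, a single barrier moves by a median of 0.2 kcal/mol, the gap of a pair by a median of 0.2 kcal/mol, signs left aside; eight of ten gaps stay within 0.5 kcal/mol; 120 of the pairs have a gap that is called in the gas phase: in the conductor-like model of toluene the order is kept in 114 of these, turned round in none and too close to call in 6; this pair is among those counted.

As for a further pair of this class, the gap in the conductor-like model of toluene is estimated as the gap in the gas phase, plus or minus 0.5 kcal/mol in eight cases of ten; a barrier's own median move, 0.2 kcal/mol, does not exceed a gap's 0.2 kcal/mol; none of these numbers says how accurate the continuum model is.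

With 0.5 kcal/mol, the move of this pair's gap lies within the allowance of 0.5 kcal/mol; the pair's order holds: the methoxy member has the lower barrier in the gas phase and in the conductor-like model of toluene.

How often such an estimate holds was counted on some computed cases of the class; for further cases it may hold less often.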